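What does this step make and unmake between its labelled atoms, and how does the step stand within its class? Of the two molecules on the left of `COC(=O)C[C:6]#[N+:1][S-:8].CO[CH:9]=[CH2:2]>>COC(=O)C[C:6]1=[N:1][S:8][C@@H:9](OC)[CH2:2]1`, the first has a methylene group on C6 that leads on to a methyl ester, and its chain ends in N1 and S8, with a formal positive charge on N1 and a formal negative charge on S8. The second molecule is an alkene in which C9 bears a methoxy group and one hydrogen, and C2 is a methylene end. As drawn, from left to right, this step is a 1,3-dipolar cycloaddition of a nitrile sulfide to an alkene. The molecule on the right is a neutral ring compound with five ring members: three carbons, one nitrogen and one sulfur. Two bonds form, C6-C2 and S8-C9. C6-N1 drops from a triple to a double bond, and C2-C9 drops to a single bond. No pair of atoms comes apart. The formal charges are gone from N1 and S8. C9 now has four different neighbours, namely S8, C2, the methoxy oxygen and a hydrogen, and the product is drawn with one configuration at that centre. The comparison is of electronic energies in the gas phase; by reaction energy is meant the difference between the separate, relaxed molecules of the two sides; one set of geometries, optimised at B3LYP-D3(BJ)/def2-SVP, serves both levels. At B3LYP-D3(BJ)/def2-SVP this step's reaction energy is -45.9 kcal/mol; at B3LYP-D3(BJ)/def2-TZVP it is -43.2 kcal/mol: a shift of +2.7 kcal/mol. In this class, with 792 steps counted, shifts run from +2.7 kcal/mol to +4.7 kcal/mol in eight cases of ten, with a median of +3.6 kcal/mol; this step, one of those counted, lies at the lower end of that span. With a further step of this class in hand, the class's rule gives that step's reaction energy at B3LYP-D3(BJ)/def2-TZVP as the one at B3LYP-D3(BJ)/def2-SVP plus 3.6 kcal/mol, usually to within 1.1 kcal/mol, that span's farthest reach from its median; the margin is on the shift between the two levels alone, not on how accurate either level is. On this step: -45.9 kcal/mol plus 3.6 kcal/mol gives -42.3 kcal/mol; the calculation at B3LYP-D3(BJ)/def2-TZVP has -43.2 kcal/mol; the difference, 0.9 kcal/mol, is inside the margin.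

How often such an estimate holds was counted on some computed cases of the class; for further cases it may hold less often.

This step's reaction energy is better taken from ωB97M-V/def2-TZVP, which on the same geometries gives -53.5 kcal/mol.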